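The bonds to be made and broken, by their atom labels, are read from this reaction: `N#Cc1ccc([C@H:5]([CH3:7])[O:3][CH:9]=[O:1])cc1>>N#Cc1ccc([CH:5]=[CH2:7])cc1.[O:3]=[CH:9][OH:1]`. The step drawn here, read from left to right, is an ester pyrolysis (syn elimination of an acid from a carboxylic or carbonic ester). One bond forms, H7-O1, and two bonds break, H7-C7 and C5-O3. The reactant is a formate ester of a secondary benzylic alcohol. C5 carries one hydrogen, the methyl carbon C7, the ester oxygen O3 and a benzene ring, and that ring has a cyano group para to C5. As drawn, C5 is a stereocentre of defined configuration. C7 carries three hydrogens, and H7 is one of them. C7 is the one carbon neighbour of C5 with hydrogen on it. The acid part of the ester is O3, C9 and O1: C9 carries one hydrogen, a single bond to O3 and a double bond to the carbonyl oxygen O1. One molecule gives two, an alkene and an acid. On the alcohol side, C7-C5 rises to a double bond. The new alkene is a vinyl group on the benzene ring, with one hydrogen on C5 and two on C7, and C5 is no longer a stereocentre. On the acid side, O3-C9 rises to a double bond and C9-O1 drops to a single bond. The product is formic acid: O3, the ester oxygen of the reactant, is now its carbonyl oxygen, and O1 is its hydroxyl oxygen, bearing the former H7. The cyano group, the benzene ring and the hydrogen on C9 take part in none of these bond changes. At the saddle point the reacting atoms H7, O1, C9, O3, C5 and C7 form a ring of six atoms. In this class one molecule passes through the saddle point; level, geometries and harmonic frequencies: B3LYP-D3(BJ)/def2-SVP; an ideal gas, 298.15 K, 1 atm; barriers count from the reactant at its lowest located minimum. The Gibbs free energy of activation is the electronic barrier plus the changes in zero-point energy and thermal enthalpy, plus the entropy term, which is minus the temperature times the change in entropy. In electronic energy 44.3 kcal/mol, in free energy 39.7 kcal/mol: this reaction's correction comes to -4.6 kcal/mol. By itself the entropy term is -0.2 kcal/mol: on one molecule's way to the saddle point, translation and nearly all rotation stay as they were. 208 reactions of the class are counted: their median correction is -4.8 kcal/mol, and four of five run from -5.8 kcal/mol to -3.8 kcal/mol; here it lies inside that range. For a further reaction of the class: its electronic barrier less 4.8 kcal/mol, margin 1.0 kcal/mol: enough in at least four of five counted reactions. Here: 39.5 kcal/mol with the median correction, 39.7 kcal/mol by the calculation: 0.2 kcal/mol apart, inside the margin.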